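`CO/[CH:9]=[CH:1]\[CH:3]=[CH2:8].N#C[C:7]#[CH:4]`

Both reactions use the same partner, `[CH:4]#[C:7]C#N`, whose triple bond runs between C4, which carries a hydrogen, and C7, which carries a cyano group. The other partner is a diene with the chain C8, C3, C1, C9, and the two reactions differ at one place alone: C9 carries a methoxy group in `C=C/C=C\OC` and a cyano group in `C=C/C=C\C#N`.

Written out for the methoxy member, the reaction is `CO/[CH:9]=[CH:1]\[CH:3]=[CH2:8].N#C[C:7]#[CH:4]>>CO[C@@H:9]1[CH:1]=[CH:3][CH2:8][CH:4]=[C:7]1C#N`. Two bonds form, C8-C4 and C9-C7, and a ring of six atoms closes. Within the chain, C3-C1 rises to a double bond while C8-C3 and C1-C9 drop to single bonds, and in the shared partner C4-C7 drops from a triple to a double bond. The varied group stands on C9, an atom that gains a bond, and at the other end of that new bond lies C7 with its cyano group. What does the exchange of this one group do to the barrier? And what does it do at C9-C7, the bond that starts at the changed atom, and at C8-C4, at the other end of the chain?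

Start with the height. What follows is electronic energy at ωB97M-V/def2-TZVP on geometries from B3LYP-D3(BJ)/def2-SVP in the gas phase wherever nothing else is named, with each barrier counted from the separated molecules. In the calculation, from the methoxy member to the cyano member the barrier in electronic energy above the separated molecules at ωB97M-V/def2-TZVP//B3LYP-D3(BJ)/def2-SVP in the gas phase goes up by 4.7 kcal/mol, from 19.5 kcal/mol to 24.2 kcal/mol.

Each transition state holds the reacting atoms in a ring of six. By bond order is meant the Wiberg bond order in the IAO basis, by charge the IAO charge, at B3LYP-D3(BJ)/def2-SVP. The bond on the changed atom comes up now: the methoxy member shows a C9-C7 distance of 2.66 Å at the transition state of the methoxy member, and the cyano member has a C9-C7 distance of 2.63 Å at the transition state of the cyano member. What of the bond at the other end of the chain? The two members are about the same in the C8-C4 distance and the charge on C4, all at the transition state.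

Which of the two new bonds has come further within each member? C8-C4 is further along than C9-C7 at the transition state of the methoxy member, and C8-C4 is further along than C9-C7 at the transition state of the cyano member. As for the place on the path, the transition state is early in both members.

Now the charges, beginning with the atom that carries the varied group. The charge on C9 at the transition state of the methoxy member, 0.11 e, is more positive than that at the transition state of the cyano member, -0.16 e. Across the forming bond from C9 stands C7, with the cyano group that both members share. The charge on C7 at the transition state of the cyano member, -0.06 e, is more positive than that at the transition state of the methoxy member, -0.13 e. At the other end of the chain sits the methylene carbon C8, where the charge on C8 at the transition state of the cyano member, -0.23 e, is more positive than that at the transition state of the methoxy member, -0.27 e.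

Where does the step end? The ring that closes carries two double bonds, C3-C1 and C4-C7. For this end point, the reaction energy in electronic energy between the separate, relaxed molecules of the two sides at ωB97M-V/def2-TZVP//B3LYP-D3(BJ)/def2-SVP in the gas phase for the cyano member, -60.8 kcal/mol, is higher than that for the methoxy member, -63.6 kcal/mol. Another pair of barriers comes from the method used for the geometries, and there the barrier in electronic energy above the separated molecules at B3LYP-D3(BJ)/def2-SVP in the gas phase for the methoxy member, 11.8 kcal/mol, is lower than that for the cyano member, 17.3 kcal/mol.

Does the charge on C7 go along with the barrier in this pair?

In this pair the lower barrier in electronic energy above the separated molecules at ωB97M-V/def2-TZVP//B3LYP-D3(BJ)/def2-SVP in the gas phase goes with the more negative charge on C7 at the transition state.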